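Beside the reacting atoms of `CC(C)C[C:6](=[CH2:2])[N-:4][N+:3]#[C:9]C>>CC(C)C[C:6]1=[N:4][N:3]=[C:9](C)[CH2:2]1` stand two alkyl groups: an isobutyl group on C6 and a methyl group on C9. The step drawn here, read from left to right, is a 1,5-electrocyclisation of an N-vinyl nitrile imine.

Read from one end, the reactant presents a chain of five reacting atoms: C2, C6, N4, N3 and C9. C2 is a methylene end, bound by a double bond to C6 and bearing two hydrogens. C6 carries the isobutyl group through that group's methylene carbon and is joined by a single bond to N4. N4 bears a formal negative charge and has two neighbours, C6 and N3. N3 bears a formal positive charge, has no substituent of its own, and is bound to C9 by a triple bond. C9 stands at the other end of the chain with its methyl group and no hydrogen. The two formal charges stand on adjacent atoms, and the molecule as a whole is neutral. The two ends of the chain, C2 and C9, are the atoms that must meet.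

C9-C2 is the new bond, and it closes the chain to a ring. C9-N3 drops from a triple to a double bond. C6-C2 drops to a single bond. N4-C6 rises to a double bond. N4-N3 is drawn as a single bond on both sides of the reaction. What is new in the product `C[C:9]1=[N:3][N:4]=[C:6](CC(C)C)[CH2:2]1` is a five-membered ring with two adjacent nitrogens and no formal charges; C2, still a methylene, now lies between C6 and C9.

The geometries come from B3LYP-D3(BJ)/def2-SVP; the barriers, electronic energies in the gas phase, count from the reactant at its lowest located minimum. From B3LYP-D3(BJ)/def2-SVP to ωB97M-V/def2-TZVP this step's barrier goes from 17.7 kcal/mol to 14.5 kcal/mol: by -3.2 kcal/mol. Eight of ten of the 99 steps of its class computed alike show a move between -4.6 kcal/mol and -2.9 kcal/mol, with a median of -3.3 kcal/mol: this step lies inside that span. Add the class's median to a barrier at B3LYP-D3(BJ)/def2-SVP: in eight of ten or more of these steps the sum lay within 1.3 kcal/mol of the barrier at ωB97M-V/def2-TZVP; on a next step of the class allow for as much. This step's own sum, 14.4 kcal/mol, misses its barrier at ωB97M-V/def2-TZVP by 0.1 kcal/mol: within the allowance; without the median added the miss is 3.2 kcal/mol; this step is one of the 99 steps counted.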